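`CC(C)(C)/[N:8]=[CH:6]/[C:2](C)=[N+:9]=[N-:4]`

The question is which groups stand at the reacting atoms of this step, and which bonds change between which atoms. A tert-butyl group sits on the imine nitrogen N8, C6 next to it carries one hydrogen, and C2 carries a methyl group and the diazo unit, in which N9 is the central nitrogen and N4 the terminal one. C6 is bonded to C2, and N8 and N4 stand at the two ends of an open chain of five atoms. The reaction as drawn is `CC(C)(C)/[N:8]=[CH:6]/[C:2](C)=[N+:9]=[N-:4]>>CC(C)(C)[n:8]1[cH:6][c:2](C)[n:9][n:4]1`. The step drawn here, read from left to right, is a ring closure of an alpha-diazoimine to a 1,2,3-triazole. N9 carries a formal positive charge and N4 a formal negative charge in the reactant, and the product is drawn with no formal charge. N8-N4 is the one bond that forms, and none breaks. It closes a five-membered ring of N8, C6, C2, N9 and N4. N8-C6, C2-N9 and N9-N4, all drawn double in the reactant, become ring bonds of the triazole, and C6-C2, drawn single there, gains double-bond character. The structures are the gas-phase ones throughout, and a solvent model is laid on them in single-point calculations; the barriers told here are electronic energies, all at B3LYP-D3(BJ)/def2-SVP; barriers are heights above the reactant at its lowest located minimum. In a conductor-like polarizable continuum model of acetonitrile this step's barrier is 8.5 kcal/mol; in the SMD (solvation model based on density) continuum model of acetonitrile it is 8.0 kcal/mol; the shift with the change of model is -0.5 kcal/mol. In the class as counted, 92 steps, the median of the shifts is -0.6 kcal/mol, and -0.7 kcal/mol to -0.4 kcal/mol is the span of eight in ten; this step is one of the counted; it lies within that span. Where a further step of this class comes in, its barrier in the conductor-like model of acetonitrile less 0.6 kcal/mol stands for the one in the SMD model of acetonitrile, the margin being 0.2 kcal/mol (so far does the span reach from its median); what the margin covers is the shift's spread among the counted steps, not a model's error. With this step's own numbers the rule reads 8.5 kcal/mol less 0.6 kcal/mol, or 7.9 kcal/mol; computed in the SMD model of acetonitrile, the barrier is 8.0 kcal/mol, and that leaves 0.1 kcal/mol, inside the margin; with nothing taken off the gap would be 0.5 kcal/mol.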